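In `c1cc([NH2:4])[nH:7]c1` a five-membered ring holds the nitrogen N7, which carries the hydrogen H7. The ring carbon next to N7 bears an amino group, whose nitrogen is N4. N4 and N7 are thus separated by one carbon atom, and H7 sits on the ring side of that carbon.

What has to change to reach `c1c[c-]([NH3+:4])[n:7]c1`? The hydrogen moves from one nitrogen to the other. N7-H7 breaks and N4-H7 forms. In the product as drawn, N4 carries three hydrogens and a positive formal charge, the ring carbon between the two nitrogens carries a negative formal charge, and N7 has no hydrogen.

What shape does the saddle point take? The reacting atoms there form a ring of four atoms: N7, H7, N4 and the carbon that joins the two nitrogens.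

How high is the climb, and how does the number move when the level changes while the structures stay as they were optimised? For the convention, the level is B3LYP-D3(BJ)/def2-SVP in the gas phase and the energies are given in electronic energy, unless something else is named; a barrier is counted from the minimum at the reactant end of the path.

For the hydrogen shift the calculation gives a barrier of 51.2 kcal/mol in electronic energy above the minimum at the reactant end of the path at B3LYP-D3(BJ)/def2-SVP in the gas phase.

What do the other two levels give for the same climb? With the same functional minus its added term, the calculation gives a barrier of 51.1 kcal/mol in electronic energy above the minimum at the reactant end of the path at B3LYP/def2-SVP//B3LYP-D3(BJ)/def2-SVP in the gas phase. With the other functional and the other basis set it gives a barrier of 52.5 kcal/mol in electronic energy above the minimum at the reactant end of the path at ωB97M-V/def2-TZVP//B3LYP-D3(BJ)/def2-SVP in the gas phase.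

How does the product end of the path lie against the reactant end? At the geometry's own level the calculation gives a reaction energy of 38.8 kcal/mol in electronic energy between the minima at the two ends of the path at B3LYP-D3(BJ)/def2-SVP in the gas phase. Next comes a reaction energy of 38.7 kcal/mol in electronic energy between the minima at the two ends of the path at B3LYP/def2-SVP//B3LYP-D3(BJ)/def2-SVP in the gas phase. The third value is a reaction energy of 37.3 kcal/mol in electronic energy between the minima at the two ends of the path at ωB97M-V/def2-TZVP//B3LYP-D3(BJ)/def2-SVP in the gas phase.

How do the barriers stand against that of the geometry's own level? According to the calculation, going from B3LYP-D3(BJ)/def2-SVP to B3LYP/def2-SVP//B3LYP-D3(BJ)/def2-SVP, in electronic energy in the gas phase, moves the barrier, counted from the minimum at the reactant end of the path, by 0.1 kcal/mol, which counts as about the same. For the third level, going from B3LYP-D3(BJ)/def2-SVP to ωB97M-V/def2-TZVP//B3LYP-D3(BJ)/def2-SVP, in electronic energy in the gas phase, raises the barrier, counted from the minimum at the reactant end of the path, by 1.3 kcal/mol.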